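How high is the barrier of the step `C=C/[CH:2]=[C:8](C1CCC1)\[CH:7]=[CH:3]/[CH3:6]>>C=C[CH2:2]/[C:8](C1CCC1)=[CH:7]\[CH:3]=[CH2:6]`, and what does that number mean? C2 bears a vinyl group, its neighbour C8 bears a cyclobutyl group, and C6, at the far end of the chain through C7 and C3, is a methyl carbon that holds H6. H6-C6 breaks and H6-C2 forms. C6-C3 and C7-C8 rise to a double bond, while C3-C7 and C8-C2 drop to a single bond.

As drawn, from left to right, this step is a [1,5]-sigmatropic hydrogen shift.

The forecaster reasoned that a carbon-hydrogen bond would be partly broken at the saddle point while the new one would be partly formed. It reasoned that the chain would also have to twist into a cyclic arrangement. The vinyl group on C2 should ease the climb a little by spreading developing charge or radical character. The forecaster argued that the primary carbon-hydrogen bond at C6 would help little. It concluded that the barrier would lie below that of the bare parent. For the energy of the whole step, the forecaster reasoned that the vinyl group would lose its conjugation with the chain once C2 became a methylene. It expected the disubstituted double bond to end up terminal. It thought that relief at the cis methyl group would offset part of this. It concluded that the step would be uphill.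

For the numbers, here the level is ωB97M-V/def2-TZVP//B3LYP-D3(BJ)/def2-SVP in the gas phase, energies are told in electronic energy and a barrier is measured from the reactant at its lowest located minimum, save where something else is named. The calculation gives a barrier of 42.5 kcal/mol in electronic energy above the reactant at its lowest located minimum at ωB97M-V/def2-TZVP//B3LYP-D3(BJ)/def2-SVP in the gas phase. As for the climb, the blind forecast of 34.0 kcal/mol for the barrier in electronic energy above the reactant at its lowest located minimum at ωB97M-V/def2-TZVP//B3LYP-D3(BJ)/def2-SVP in the gas phase lies 8.5 kcal/mol under the calculated value.

The same saddle point can be quoted in other kinds of energy. The first of these brings a barrier of 39.6 kcal/mol in electronic energy with zero-point energy above the reactant at its lowest located minimum at ωB97M-V/def2-TZVP//B3LYP-D3(BJ)/def2-SVP in the gas phase. Next comes a barrier of 38.9 kcal/mol in enthalpy above the reactant at its lowest located minimum at ωB97M-V/def2-TZVP//B3LYP-D3(BJ)/def2-SVP in the gas phase. The harmonic treatment then yields a barrier of 40.5 kcal/mol in free energy (harmonic, 1 atm) above the reactant at its lowest located minimum at ωB97M-V/def2-TZVP//B3LYP-D3(BJ)/def2-SVP in the gas phase. Moving the standard state gives a barrier of 40.5 kcal/mol in free energy (harmonic, 1 M) above the reactant at its lowest located minimum at ωB97M-V/def2-TZVP//B3LYP-D3(BJ)/def2-SVP in the gas phase.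

The treatment of low modes after Grimme places each vibration's entropy between that of a harmonic oscillator and that of a free rotor, closer to the rotor the softer the vibration, while zero-point energy and enthalpy stay harmonic. That treatment brings a barrier of 40.3 kcal/mol in free energy (low modes after Grimme, 1 atm) above the reactant at its lowest located minimum at ωB97M-V/def2-TZVP//B3LYP-D3(BJ)/def2-SVP in the gas phase. Moving the standard state once again, the calculation arrives at a barrier of 40.3 kcal/mol in free energy (low modes after Grimme, 1 M) above the reactant at its lowest located minimum at ωB97M-V/def2-TZVP//B3LYP-D3(BJ)/def2-SVP in the gas phase.

From where is the climb counted? So far every figure has counted from the same starting point. The path has a starting point of its own, and there the computed value is a barrier of 37.8 kcal/mol in electronic energy above the minimum at the reactant end of the path at ωB97M-V/def2-TZVP//B3LYP-D3(BJ)/def2-SVP in the gas phase.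

Now to where the step leads. The step carries a reaction energy that comes to 2.8 kcal/mol in electronic energy between the minima at the two ends of the path at B3LYP-D3(BJ)/def2-SVP in the gas phase. The calculation also assigns it a reaction energy that comes to 1.4 kcal/mol in electronic energy between the minima at the two ends of the path at ωB97M-V/def2-TZVP//B3LYP-D3(BJ)/def2-SVP in the gas phase. Beside these stands a reaction energy that comes to 4.1 kcal/mol in electronic energy between the reactant and the product, each at its lowest located minimum at ωB97M-V/def2-TZVP//B3LYP-D3(BJ)/def2-SVP in the gas phase. The blind forecast of 6.0 kcal/mol for the reaction energy in electronic energy between the reactant and the product, each at its lowest located minimum at ωB97M-V/def2-TZVP//B3LYP-D3(BJ)/def2-SVP in the gas phase lies 1.9 kcal/mol over the calculated value and counts as a hit.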